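Two bonds have to be made in `COC(=O)[N-:5][N+:9](C)=[CH2:4].CO/[CH:2]=[CH:3]/C>>COC(=O)[N:5]1[N:9](C)[CH2:4][C@@H:2](OC)[C@@H:3]1C`: C4-C2 and N5-C3. As drawn, from left to right, this step is a 1,3-dipolar cycloaddition of an azomethine imine to an alkene. Nothing has to be cut outright, but C4-N9 drops to a single bond and C2-C3 drops to a single bond. One partner, `[CH2:4]=[N+:9](C)[N-:5]C(=O)OC`, is a small open-chain molecule with two nitrogens side by side. N5 carries the formal negative charge and a methoxycarbonyl group. N9 carries the formal positive charge and a methyl group, and it is double-bonded to C4, a methylene end. The other partner, `C/[CH:3]=[CH:2]/OC`, is an enol ether with its double bond between C2 and C3. C2 bears a methoxy group and one hydrogen, C3 bears a methyl group and one hydrogen, and the methoxy and methyl groups are drawn trans across that double bond. What comes out is `COC(=O)[N:5]1[C@@H:3](C)[C@H:2](OC)[CH2:4][N:9]1C`, a five-membered ring of N5, N9, C4, C2 and C3, in which both nitrogens have lost their formal charges and C2 and C3 are new stereocentres. One level throughout, B3LYP-D3(BJ)/def2-SVP, gas phase, geometries and harmonic frequencies included; in this class two molecules meet at the saddle point; each barrier is taken from the separated molecules. This step's numbers are for its endo transition state. Endo and exo go by the alkene's methyl group here, and not by its ether group. Vibrations keep half a quantum each even at absolute zero: the zero-point energy; its change on the way to the saddle point goes into the barrier. +1.2 kcal/mol: that is the correction of this step, whose barrier is 9.0 kcal/mol in electronic energy and 10.2 kcal/mol with zero-point energy. A median correction of +1.6 kcal/mol comes from 339 counted steps of the class; the range +1.2 kcal/mol to +1.8 kcal/mol covers four of five; the step told here lies at the lower end of that range. With 1.6 kcal/mol added, the electronic barrier met the barrier with zero-point energy within 0.4 kcal/mol in at least four of five counted steps; the same serves for a further step of the class. Applied here the rule yields 10.6 kcal/mol, the calculation 10.2 kcal/mol; that leaves 0.4 kcal/mol, which is inside the margin.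

How often such an estimate holds was counted on some computed cases of the class; for further cases it may hold less often.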